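`COC(=O)[N:1]=[N+:4]=[N-:2].C[CH:5]=[CH2:8]>>COC(=O)[N:1]1[N:4]=[N:2][C@H:5](C)[CH2:8]1`

`COC(=O)[N:1]=[N+:4]=[N-:2].O=[N+]([O-])[CH:5]=[CH2:8]>>COC(=O)[N:1]1[N:4]=[N:2][C@H:5]([N+](=O)[O-])[CH2:8]1`

Taken from left to right as drawn, the one reaction is a 1,3-dipolar cycloaddition of an azide to an alkene and so is the other.

One group separates the two reactions: C5 bears a methyl group in the methyl member and a nitro group in the nitro member. On the left-hand side of each reaction stand two molecules. One is the same azide in both members, a chain of N1, N4 and N2 with a methoxycarbonyl group on N1, a positive formal charge on N4 and a negative formal charge on N2. The other is an alkene with a double bond between C5 and C8: propene in the methyl member and nitroethene in the nitro member, with C8 as the methylene end. On the right-hand side of each reaction stands one molecule, with a five-membered ring that runs from N1 through N4, N2, C5 and C8 back to N1. This side has two bonds that the left-hand side lacks, N1-C8 and N2-C5. Two double bonds are gone: N1-N4 drops to a single bond, and C8-C5 drops to a single bond. The formal charges on N4 and N2 are absent on the right. The changed group sits directly on C5 on both sides, an alkene carbon on the left and a ring carbon bonded to N2 on the right.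

One definition serves both members: right-hand side less left-hand side, taken between the separate, relaxed molecules of the two sides; lower means further towards the negative; at 1.0 kcal/mol or less apart, two reaction energies are too close to call; the structures of reactants and products were optimised once, at B3LYP-D3(BJ)/def2-SVP, and both levels use them; the four reaction energies are electronic energies, computed for the gas phase. At B3LYP-D3(BJ)/def2-SVP the reaction energy of the methyl member is -30.3 kcal/mol and that of the nitro member -26.7 kcal/mol, so that the methyl member lies 3.6 kcal/mol lower. At ωB97M-V/def2-TZVP the methyl member shows a reaction energy of -32.2 kcal/mol, the nitro member one of -28.4 kcal/mol; the difference comes to 3.8 kcal/mol, and the lower value belongs to the methyl member. The nitro member's reaction energy less the methyl member's equals the energy of an exchange on paper, in which the nitro member's reaction runs forwards and the methyl member's backwards. Between B3LYP-D3(BJ)/def2-SVP and ωB97M-V/def2-TZVP the shifts in reaction energy are -1.9 kcal/mol for the methyl member, -1.7 kcal/mol for the nitro member; the difference reads +3.6 kcal/mol at B3LYP-D3(BJ)/def2-SVP and +3.8 kcal/mol at ωB97M-V/def2-TZVP and so changes by 0.2 kcal/mol. For this class the count runs over 490 pairs, which draw on 505 reactions: one reaction energy shifts by 2.9 kcal/mol and a pair's difference by 0.4 kcal/mol (median sizes); in eight pairs out of ten the difference changes by 0.9 kcal/mol at most; for the 350 pairs that can be ranked at B3LYP-D3(BJ)/def2-SVP, the ranking at ωB97M-V/def2-TZVP is the same in 297, reversed in 3 and too close to call in 50; this pair is part of that count. For one more pair from the class, take the difference at ωB97M-V/def2-TZVP to be its value at B3LYP-D3(BJ)/def2-SVP: within 0.9 kcal/mol of that value eight times out of ten; the lower member stays the lower in 297 of 350 pairs that can be ranked; single reaction energies are shifted at least twice as much, 2.9 kcal/mol against 0.4 kcal/mol in the median; what is measured is the change of level, not the error of either level. For this pair the rule is off by 0.2 kcal/mol, a miss within the 0.9 kcal/mol that covers eight pairs in ten; the ranking is the same both times: the methyl member lies lower at B3LYP-D3(BJ)/def2-SVP and at ωB97M-V/def2-TZVP.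

How often such an estimate holds was counted on some computed cases of the class; for further cases it may hold less often.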